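`CC(C)(C)[C:1](=[O:7])[CH-:2][N+:6]#[C:9]c1ccoc1`

A: The bond to make is C9-O7, and nothing has to be broken outright: `CC(C)(C)[C:1](=[O:7])[CH-:2][N+:6]#[C:9]c1ccoc1>>CC(C)(C)[c:1]1[o:7][c:9](-c2ccoc2)[n:6][cH:2]1`.

B: Read the drawing for me. What sits where on the left?

A: O7 is the carbonyl oxygen on C1, and C1 also bears the tert-butyl group. C2 carries the formal negative charge and joins C1 to N6, which carries the formal positive charge. N6 is triple-bonded to C9, and C9 bears the furan ring.

B: And on the right?

A: O7 closes onto C9, so a ring of five atoms stands: O7, C1, C2, N6, C9. C1-O7 drops to a single bond. C2-C1 rises to a double bond. C9-N6 drops to a double bond. The product carries no formal charges.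

A: As drawn, from left to right, this step is a ring closure of a C-acyl nitrile ylide to an oxazole.

B: At which level were the structures found?

A: The saddle point and the minima on both sides were optimised at B3LYP-D3(BJ)/def2-SVP. Every other level is a single point on those geometries.

B: Two questions, then. How high is the barrier to closing this ring at the level of the geometries? And how far does the number differ at the other levels?

A: For the energies, here the level is B3LYP-D3(BJ)/def2-SVP in the gas phase, energies are told in electronic energy and a barrier is measured from the reactant at its lowest located minimum, save where something else is named. The calculation finds a barrier of 1.0 kcal/mol at B3LYP-D3(BJ)/def2-SVP in the gas phase, in electronic energy, above the reactant at its lowest located minimum.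

B: And the single points, one at a time?

A: The first brings a barrier of 1.7 kcal/mol at B3LYP/def2-SVP//B3LYP-D3(BJ)/def2-SVP in the gas phase, in electronic energy, above the reactant at its lowest located minimum. Next comes a barrier of 0.9 kcal/mol at PBE0-D3(BJ)/def2-SVP//B3LYP-D3(BJ)/def2-SVP in the gas phase, in electronic energy, above the reactant at its lowest located minimum. The third brings a barrier of 1.0 kcal/mol at M06-2X/6-311+G(d,p)//B3LYP-D3(BJ)/def2-SVP in the gas phase, in electronic energy, above the reactant at its lowest located minimum.

B: What about the energy of the whole step, over the same four levels?

A: The geometries' own level gives a -42.2 kcal/mol reaction energy at B3LYP-D3(BJ)/def2-SVP in the gas phase, in electronic energy, between the reactant and the product, each at its lowest located minimum. The first single point brings a -41.7 kcal/mol reaction energy at B3LYP/def2-SVP//B3LYP-D3(BJ)/def2-SVP in the gas phase, in electronic energy, between the reactant and the product, each at its lowest located minimum. Next stands a -48.3 kcal/mol reaction energy at PBE0-D3(BJ)/def2-SVP//B3LYP-D3(BJ)/def2-SVP in the gas phase, in electronic energy, between the reactant and the product, each at its lowest located minimum. The third brings a -48.7 kcal/mol reaction energy at M06-2X/6-311+G(d,p)//B3LYP-D3(BJ)/def2-SVP in the gas phase, in electronic energy, between the reactant and the product, each at its lowest located minimum.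

B: Now set each barrier against the level of the geometries. How far apart are they?

A: Take the first single point: in electronic energy in the gas phase, the change from B3LYP-D3(BJ)/def2-SVP to B3LYP/def2-SVP//B3LYP-D3(BJ)/def2-SVP moves the barrier, counted from the reactant at its lowest located minimum, by 0.7 kcal/mol: the two values count as about the same. Next, in electronic energy in the gas phase, the change from B3LYP-D3(BJ)/def2-SVP to PBE0-D3(BJ)/def2-SVP//B3LYP-D3(BJ)/def2-SVP moves the barrier, counted from the reactant at its lowest located minimum, by 0.1 kcal/mol: the two values count as about the same. Finally, in electronic energy in the gas phase, the change from B3LYP-D3(BJ)/def2-SVP to M06-2X/6-311+G(d,p)//B3LYP-D3(BJ)/def2-SVP moves the barrier, counted from the reactant at its lowest located minimum, by 0.0 kcal/mol: the two values count as about the same.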